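Start with what is drawn. In `C/[C:6](=[CH:2]/[C:1](=[O:3])C(F)(F)F)[O:7][C:8](=O)c1ccccc1F` the atom C8 carries a 2-fluorophenyl group and a carbonyl oxygen, and it is bound to O7. O7 sits on C6, which bears a methyl group and is double-bonded to C2. C2 is joined to C1, which carries a trifluoromethyl group and the ketone oxygen O3. What must happen can also be read off: O3-C8 forms and O7-C8 breaks. C1-C2 rises to a double bond and C6-O7 rises to a double bond; O3-C1 drops to a single bond and C2-C6 drops to a single bond.

The other reactant, `C/[C:6](=[CH:2]/[C:1](=[O:3])C(F)(F)F)[O:7][C:8](=O)c1ccco1`, has a 2-furyl group on C8 in place of the 2-fluorophenyl group. The change therefore stands directly on the atom at which one bond forms and another breaks.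

What would one expect from the structures alone? The forecaster reasoned that only the group on C8 would decide the comparison. The forecaster expected the 2-fluorophenyl group to withdraw electron density inductively and its ortho fluorine to twist the ring out of the carbonyl plane. Both effects should make C8 more electrophilic in the reactant and should leave little conjugation energy to forfeit at the transition state. The forecaster expected the 2-furyl group to behave in the opposite sense: its ring oxygen would donate into the carbonyl, and the planar reactant would store conjugation energy that would be partly given up. The forecaster concluded that the 2-fluorophenyl member should have the lower barrier. It also expected the gap between the two barriers to be real but moderate.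

Energies are needed to test this, and barriers are counted from the reactant at its lowest located minimum; unless something else is named they are given in electronic energy, in the gas phase, at ωB97M-V/def2-TZVP//B3LYP-D3(BJ)/def2-SVP. On the direction of the effect in the calculation, the blind forecast that the 2-fluorophenyl member would have the lower barrier holds: the barrier in electronic energy above the reactant at its lowest located minimum at ωB97M-V/def2-TZVP//B3LYP-D3(BJ)/def2-SVP in the gas phase for the 2-fluorophenyl member, 16.2 kcal/mol, is lower than that for the 2-furyl member, 18.3 kcal/mol. The blind forecast of 2.0 kcal/mol for the gap by which the 2-fluorophenyl member would lie below the other, both barriers taken in electronic energy above the reactant at its lowest located minimum at ωB97M-V/def2-TZVP//B3LYP-D3(BJ)/def2-SVP in the gas phase, came out 0.1 kcal/mol too small, which counts as a hit. Set side by side in the calculation, the barrier in electronic energy above the reactant at its lowest located minimum at ωB97M-V/def2-TZVP//B3LYP-D3(BJ)/def2-SVP in the gas phase of the 2-furyl member lies 2.1 kcal/mol above that of the 2-fluorophenyl member.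

What do the two transition states look like? For that question, charges are IAO charges and bond orders are Wiberg bond orders in the IAO basis, at B3LYP-D3(BJ)/def2-SVP. The new bond to ask about is O3-C8: how much of its change in bond order has it made in each member? The same question then goes to O7-C8, and a further one to the charges on O3, O7 and C8. The two members are about the same in the share of its change in bond order that O3-C8 has made, the share of its change in bond order that O7-C8 has made, the charge on O3, the charge on O7 and the charge on C8, all at the transition state.

Where on the path does the saddle point sit? The transition state is central in both members.

And where does the step end, once C8 has arrived on O3? The reaction energy in electronic energy between the separate, relaxed molecules of the two sides at ωB97M-V/def2-TZVP//B3LYP-D3(BJ)/def2-SVP in the gas phase for the 2-fluorophenyl member, 0.3 kcal/mol, and that for the 2-furyl member, 0.2 kcal/mol, are about the same.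

One question remains: how does the comparison look at the level used for the geometries? The barrier in electronic energy above the reactant at its lowest located minimum at B3LYP-D3(BJ)/def2-SVP in the gas phase for the 2-fluorophenyl member, 13.8 kcal/mol, is lower than that for the 2-furyl member, 16.3 kcal/mol.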